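The forecaster could see the two reactants, `C[CH:3]=[CH2:7]` and `[H]/N=[C:1](/C)[O:8][CH:5](C)O`, the two products, `C[C:5](O)=[O:8]` and `[H]/N=[C:1](/C)[CH:3](C)[CH3:7]`, and which bonds change between them. It could see no energy, no distance and no bond order. What the drawings show can be stated plainly. In the reactants H5 sits on C5, a carbon that also bears a hydroxyl group, a methyl group and O8. O8 in turn is bonded to C1, the carbon of the carbon-nitrogen double bond. In propene C3 bears the methyl group and C7 is the methylene end. In the products C7-H5 and C3-C1 are new bonds, while H5-C5 and C1-O8 are lost. C5-O8 rises to a double bond, the carbonyl group of the acid, and C3-C7 drops to a single bond. The reacting atoms C1, O8, C5, H5, C7 and C3 form a ring of six atoms at the transition state.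

From these drawings the forecaster reasoned toward a barrier. It argued that propene is neither polarised nor activated. Attack at the doubly bonded carbon C1 was expected to need an awkward alignment of orbitals, and the forecaster thought that breaking two single bonds would add to the cost. On the other side of the ledger the forecaster reasoned that the two oxygen atoms on C5 should make H5 hydride-like and should support positive character growing at C5. The forecaster judged that the regiochemistry would work against this help, since a hydride-like H5 would go to the terminal C7 while C3 would have to serve as the nucleophile toward C1. For the geometry the forecaster pictured C1 as an electrophilic centre, and it expected the new carbon-carbon contact to be short at the transition state. The hydrogen was expected to sit roughly between its two carbons, with its old bond stretched accordingly. The forecaster concluded that all four bond changes should be under way at the transition state and that its position should therefore be central.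

The RGD1 data set gives the saddle point and the energies: electronic energies at B3LYP-D3/TZVP in the gas phase, each side as the set optimised it, each molecule on its own. Ours, on the set's geometries, are the bond orders (Wiberg, IAO basis) and the IAO charges, at B3LYP-D3(BJ)/def2-SVP. The set assigned the saddle point to this reaction with a trained classifier, and it reports no path followed from it at a DFT level.

The geometry comes before the energies. For the new carbon-carbon bond the optimised saddle point has C3-C1 at 2.13 Å at the transition state; the forecast of 1.90 Å for C3-C1 was 0.23 Å too short. The hydrogen is held between its two carbons, with H5-C5 at 1.41 Å and C7-H5 at 1.31 Å. On the breaking bond of that pair: the forecast of 1.35 Å for H5-C5 was 0.06 Å too short, which counts as a hit. The fourth changing bond of the ring appears as C1-O8 at 1.58 Å.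

The bond orders describe the same picture in another currency. For the two forming bonds, the bond order of C3-C1 at the transition state, 0.39, is smaller than that of C7-H5, 0.53. For the two breaking bonds, the bond order of H5-C5 at the transition state, 0.39, is smaller than that of C1-O8, 0.70. The two bonds that only change their order appear as C5-O8 with a bond order of 1.18 at the transition state and C3-C7 with a bond order of 1.32. Expressed as shares of each bond's change, C7-H5 stands at 55% of its change in bond order, and H5-C5 stands at 57% of its change in bond order. For the two bonds at C1, C3-C1 stands at 40% of its change in bond order, and C1-O8 stands at 33% of its change in bond order. Two comparisons among these shares can be stated: at the transition state, C1-O8 is less advanced than C7-H5, and at the transition state, H5-C5 is further along than C1-O8. On average the four forming and breaking bonds stand at 46% of their change in bond order at the transition state. As to where the saddle point stands between the two sides, the blind forecast that the transition state would be central holds: the transition state is central.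

The energies remain. Between reactants and products the data set has a reaction energy of -15.1 kcal/mol. The back reaction faces an 82.0 kcal/mol reverse barrier above the separate products. In the forward direction the saddle point corresponds to a barrier above the separate reactants that comes to 66.9 kcal/mol; the blind forecast of 60.0 kcal/mol for the barrier was 6.9 kcal/mol too low. A second calculation, at the more reliable ωB97M-V/def2-TZVP//B3LYP-D3(BJ)/def2-SVP and with each molecule at its lowest located minimum, gives this step a reaction energy of -27.7 kcal/mol.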